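What can be read off the drawn structures before any number is asked for? The hydroxy member is `[H]/[N:3]=[C:5](\O)[C:6](=C)[C:9](N)=O`, and it gives `C=[C:6]=[C:5](O)[NH:3][C:9](N)=O`. The hydrogen member is `[H]/[N:3]=[CH:5]/[C:6](=C)[C:9](N)=O`, and it gives `C=[C:6]=[CH:5][NH:3][C:9](N)=O`. In both reactants C9 is the carbon of a carbamoyl group and is bonded to C6, which also bears a methylene group. C6 is bonded to C5, and C5 is doubly bonded to the imine nitrogen N3. In both products C9 sits on N3. So C9-N3 forms and C9-C6 breaks, C5-C6 rises to a double bond, and C5-N3 drops to a single bond. The four reacting atoms make a ring of four at the saddle point.

Where does the one change sit? It sits on C5, which bears a hydroxy group in one member and a hydrogen in the other. C5 is bonded to N3 and to C6, the two atoms that exchange C9, while C5 has no bond to C9 on either side.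

What would one expect from this alone? The forecaster reasoned that the hydroxy oxygen would feed electron density into the unit of N3, C5 and C6. It thought that this would ease the positive character building up there as the carbamoyl group leaves C6. The forecaster argued that the oxygen would also stabilise the product, and that a steadier product should pull the barrier down with it. It judged that any cost of the added group at C5 would be minor. The hydroxy member was therefore expected to have the lower barrier, by a moderate margin.

What has to be fixed before an energy can be quoted? Throughout, energies are given in electronic energy at B3LYP-D3/TZVP in the gas phase, unless something else is named, and a barrier is counted from the reactant as the data set optimised it on its own. The energies are the RGD1 data set's own, at B3LYP-D3/TZVP; the set assigned each saddle point to its reaction with a trained classifier and reports no path followed from any of them at a DFT level; bond orders and charges are ours, at B3LYP-D3(BJ)/def2-SVP on the data set's geometries.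

Which barrier stands where? By the calculation, the barrier in electronic energy at B3LYP-D3/TZVP in the gas phase (above the reactant as the data set optimised it on its own) of the hydroxy member lies 1.4 kcal/mol above that of the hydrogen member. On the ranking of the two barriers: the blind forecast that the hydroxy member would have the lower barrier does not hold: the barrier in electronic energy at B3LYP-D3/TZVP in the gas phase (above the reactant as the data set optimised it on its own) for the hydrogen member, 64.6 kcal/mol, is lower than that for the hydroxy member, 66.0 kcal/mol. On the gap between the two: the blind forecast of 3.0 kcal/mol for the gap by which the hydroxy member would lie below the other, both barriers taken in electronic energy at B3LYP-D3/TZVP in the gas phase (above the reactant as the data set optimised it on its own), came out 4.4 kcal/mol too large.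

What does the saddle point look like in each member? For bond orders, the bond orders are of Wiberg's kind, in the IAO basis, at B3LYP-D3(BJ)/def2-SVP on the data set's geometries. The calculation finds that the two members are about the same in the C9-N3 distance, the mean share of their change in bond order that the two forming and breaking bonds have made and the synchronicity, all at the transition state. The bond to ask about next is C9-C6, whose C6 is the neighbour of C5. The calculation gives a C9-C6 distance of 2.03 Å at the transition state of the hydroxy member, beside a C9-C6 distance of 2.06 Å at the transition state of the hydrogen member.

And how do the two product sides compare in energy? By the calculation, the reaction energy in electronic energy at B3LYP-D3/TZVP in the gas phase (between the molecules of the two sides, each as the data set optimised it on its own) for the hydrogen member, 8.5 kcal/mol, is lower than that for the hydroxy member, 22.2 kcal/mol. At this level, with each product counted from its own reactant, the forecaster's guess that the oxygen would stabilise the product does not hold.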